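`O=[S:9]1(=O)[CH2:5][CH:8]=[CH:2][C@H:3]1F`

Take C5-S9 and C3-S9 in `O=[S:9]1(=O)[CH2:5][CH:8]=[CH:2][C@H:3]1F>>O=[S:9]=O.F/[CH:3]=[CH:2]\[CH:8]=[CH2:5]`: which bonds have to be made, and which broken? As drawn, from left to right, this step is a cheletropic loss of sulfur dioxide from a 3-sulfolene to a diene. What do you have on the left? A five-membered ring of one sulfur and four carbons. Its sulfur, S9, carries two oxygens, each drawn with a double bond. S9 is bonded to C5, a methylene carbon, and to C3, which carries one hydrogen and the fluorine and is a stereocentre as drawn. Between these two carbons stand C8 and C2, joined by the ring's double bond. And on the right? You have two separate molecules: sulfur dioxide, with S9 at its centre, and an open chain of four carbons, a fluorinated diene, with fluorine at the C3 end and a methylene at the C5 end. Fluorine and C8 stand cis across C2-C3. C5-S9 breaks, and C3-S9 breaks. No new pair of atoms is joined. C5-C8 rises to a double bond, C2-C3 rises to a double bond, and C8-C2 drops to a single bond.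

A reaction energy is the difference between the separate, relaxed molecules of the two sides; one set of geometries, optimised at B3LYP-D3(BJ)/def2-SVP, serves both levels; electronic energies in the gas phase are used throughout. From M06-2X/def2-TZVP to ωB97M-V/def2-TZVP this step's reaction energy goes from 9.9 kcal/mol to 10.8 kcal/mol; the shift is +0.9 kcal/mol. Over 493 counted steps of this class, the same change of level shifts the reaction energy by +0.8 kcal/mol in the median, by +0.4 kcal/mol to +1.5 kcal/mol in eight of ten; this step is among those counted and lies inside that span. On a further step of the class, the estimate of the reaction energy at ωB97M-V/def2-TZVP is the value at M06-2X/def2-TZVP plus 0.8 kcal/mol, allowing 0.7 kcal/mol, as far as that span reaches from the median; that margin is on the change of level alone. For this step the rule yields 9.9 kcal/mol plus 0.8 kcal/mol, that is 10.7 kcal/mol, where ωB97M-V/def2-TZVP gives 10.8 kcal/mol; the difference, 0.1 kcal/mol, is inside the margin.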